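As drawn, the reaction is `C[C@H:7]([CH:9]=[CH2:1])[CH2:4][C:2](F)=[CH2:8]>>C/[CH:7]=[CH:9]\[CH2:1][CH2:8][C:2](F)=[CH2:4]`. On the left, C7 carries a methyl group and a hydrogen atom, and it is bonded to C9, which is joined by a double bond to the methylene end C1. C7 is also bonded to the methylene group C4, whose other neighbour is C2. C2 carries a fluorine atom and is joined by a double bond to the methylene end C8. As drawn, from left to right, this step is a Cope rearrangement. C1-C8 forms and C7-C4 breaks. C1-C9 drops to a single bond and C9-C7 rises to a double bond, while C2-C8 drops to a single bond and C4-C2 rises to a double bond. At the saddle point the reacting atoms form a ring of six atoms, a chair. How high is the barrier to this change, and which number does that word mean for one and the same saddle point?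

Unless something else is named, an energy here is an electronic energy at ωB97M-V/def2-TZVP on geometries from B3LYP-D3(BJ)/def2-SVP in the gas phase and a barrier is counted from the reactant at its lowest located minimum. For this step the calculation finds a barrier of 40.1 kcal/mol in electronic energy above the reactant at its lowest located minimum at ωB97M-V/def2-TZVP//B3LYP-D3(BJ)/def2-SVP in the gas phase. Zero-point energy comes in first, and the step then stands at a barrier of 39.3 kcal/mol in electronic energy with zero-point energy above the reactant at its lowest located minimum at ωB97M-V/def2-TZVP//B3LYP-D3(BJ)/def2-SVP in the gas phase. Enthalpy is next, with a barrier of 38.6 kcal/mol in enthalpy above the reactant at its lowest located minimum at ωB97M-V/def2-TZVP//B3LYP-D3(BJ)/def2-SVP in the gas phase. Read as a shift, the barrier, counted from the reactant at its lowest located minimum, falls by 1.5 kcal/mol when enthalpy takes the place of electronic energy at B3LYP-D3(BJ)/def2-SVP in the gas phase.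

The free energy of activation is the free-energy difference between the saddle point and the starting minimum, with the enthalpy and the entropy term both inside it. The harmonic treatment yields a barrier of 41.1 kcal/mol in free energy (harmonic, 1 atm) above the reactant at its lowest located minimum at ωB97M-V/def2-TZVP//B3LYP-D3(BJ)/def2-SVP in the gas phase. The treatment of low modes comes next, and the step stands at a barrier of 40.4 kcal/mol in free energy (low modes after Grimme, 1 atm) above the reactant at its lowest located minimum at ωB97M-V/def2-TZVP//B3LYP-D3(BJ)/def2-SVP in the gas phase. Read as a shift, the barrier, counted from the reactant at its lowest located minimum, moves by 0.3 kcal/mol when free energy (low modes after Grimme, 1 atm) takes the place of electronic energy at B3LYP-D3(BJ)/def2-SVP in the gas phase: the two values count as about the same. The other standard state brings a barrier of 41.1 kcal/mol in free energy (harmonic, 1 M) above the reactant at its lowest located minimum at ωB97M-V/def2-TZVP//B3LYP-D3(BJ)/def2-SVP in the gas phase. With the low modes treated as before, the same standard state brings a barrier of 40.4 kcal/mol in free energy (low modes after Grimme, 1 M) above the reactant at its lowest located minimum at ωB97M-V/def2-TZVP//B3LYP-D3(BJ)/def2-SVP in the gas phase.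

From where is the barrier counted? The minimum at the reactant end of the path is a starting point of its own, and counted from there the calculation gives a barrier of 38.7 kcal/mol in electronic energy above the minimum at the reactant end of the path at ωB97M-V/def2-TZVP//B3LYP-D3(BJ)/def2-SVP in the gas phase.

Where does the step lead? The step shows a -2.1 kcal/mol reaction energy in electronic energy between the minima at the two ends of the path at ωB97M-V/def2-TZVP//B3LYP-D3(BJ)/def2-SVP in the gas phase. The geometry calculation gives a -2.8 kcal/mol reaction energy in electronic energy between the minima at the two ends of the path at B3LYP-D3(BJ)/def2-SVP in the gas phase.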